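How high is the barrier between the two sides of this reaction?

The step in question is `C[C:4](C)([C:6]#[CH:2])[O:7][S@@:9](=O)c1ccoc1>>C[C:4](C)=[C:6]=[CH:2][S:9](=O)(c1ccoc1)=[O:7]`.

The step drawn here, read from left to right, is a [2,3] rearrangement of a propargyl sulfinate to an allenyl sulfone.

Which bonds have to change? On the left, S9 is bonded to O7, and O7 to C4, while C2 is the terminal carbon of the alkyne, linked to C4 through C6. On the right, S9 sits on C2. So C2-S9 forms and C4-O7 breaks. As drawn, O7-S9 rises to a double bond, C6-C4 rises to a double bond, and C2-C6 is triple on the left and double on the right.

What sits on the reacting atoms? C4 carries two methyl groups, C2 carries one hydrogen, and S9 keeps its other oxygen and its furan ring through the whole step.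

How long are the two key bonds at the top of the path? There, S9, O7, C4, C6 and C2 form a ring of five atoms. The saddle point, with a single imaginary frequency of 353i cm-1, shows lengths of 2.36 Å for C2-S9 and 1.90 Å for C4-O7 at the transition state. For scale, the optimised end points have C4-O7 at 1.45 Å at the reactant end of the path and C2-S9 at 1.80 Å at the product end of the path.

Another measure enters here: the bond orders are of Wiberg's kind, in the IAO basis and the charges are IAO charges, at B3LYP-D3(BJ)/def2-SVP. How much of each change has happened at this point? C2-S9 has covered 37% of the way to its product bond order at the transition state, and C4-O7 has covered 51% of the way to its product bond order. Across the pair, the two forming and breaking bonds have made 44% of their change in bond order on average.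

What of the three bonds that only change their order? The same structure has a bond order of 1.28 for C6-C4, a bond order of 0.95 for O7-S9 and a bond order of 2.43 for C2-C6.

Where does the charge go as C4 and O7 separate? The calculation pairs C4 with a charge of 0.23 e at the reactant end of the path with C4 with a charge of 0.21 e at the transition state. On the oxygen, the pair is O7 with a charge of -0.57 e at the reactant end of the path and O7 with a charge of -0.73 e at the transition state.

Where on the path does this structure lie? The transition state is central, and along the path the bonds change in one stage.

That leaves the opening question, and the energies. The level is ωB97M-V/def2-TZVP//B3LYP-D3(BJ)/def2-SVP in the gas phase, the energies are given in electronic energy and a barrier is counted from the minimum at the reactant end of the path, unless something else is named. Reaching the saddle point costs a barrier of 30.3 kcal/mol at ωB97M-V/def2-TZVP//B3LYP-D3(BJ)/def2-SVP in the gas phase, in electronic energy, above the minimum at the reactant end of the path.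

And where does the step end? The allenyl sulfone stands at a reaction energy of -14.1 kcal/mol at ωB97M-V/def2-TZVP//B3LYP-D3(BJ)/def2-SVP in the gas phase, in electronic energy, between the minima at the two ends of the path.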